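Notes to self on the cycloaddition of `[O-:1][N+:7]#[C:6]C1CC1` with `N#C/[CH:2]=[CH:9]/Cl`. Start from the ring in which the bonds change: at the saddle point the reacting atoms O1, N7, C6, C2 and C9 form a ring of five atoms. Three of them come from the nitrile oxide, `C1CC1[C:6]#[N+:7][O-:1]`, where C6 carries the cyclopropyl group, N7 the formal positive charge and O1 the formal negative charge. The other two come from the alkene, `N#C/[CH:2]=[CH:9]/Cl`, where C2 carries the cyano group and C9 the chlorine.

Reading the drawn structures forward: C6-C2 forms and O1-C9 forms, two new bonds in the same step. The triple bond C6-N7 drops to a double bond. C2-C9 drops to a single bond. What comes out is `N#C[C@H:2]1[C:6](C2CC2)=[N:7][O:1][C@@H:9]1Cl`, a five-membered heterocycle with the cyano group on C2 next to the carbon that keeps the cyclopropyl group, and with the chlorine on C9 next to the oxygen. The whole thing in one line: `C1CC1[C:6]#[N+:7][O-:1].N#C/[CH:2]=[CH:9]/Cl>>N#C[C@H:2]1[C:6](C2CC2)=[N:7][O:1][C@@H:9]1Cl`.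

The saddle point and the minima on both sides were optimised at B3LYP-D3(BJ)/def2-SVP in the gas phase. The four other levels are single points on those optimised structures. Convention for everything below: unless something else is named, an energy here is an electronic energy at B3LYP-D3(BJ)/def2-SVP in the gas phase, and a barrier is counted from the separated molecules.

Open questions for this one saddle point. How high is the barrier at the level of the geometries? By how much does the number differ when another level is put on the same structures? And what does each level give for the reaction energy?

Shifts before absolute values, going through the levels one by one. To start, in electronic energy in the gas phase, the change from B3LYP-D3(BJ)/def2-SVP to B3LYP/6-31G(d)//B3LYP-D3(BJ)/def2-SVP raises the barrier, counted from the separated molecules, by 5.6 kcal/mol. Going on, in electronic energy in the gas phase, the change from B3LYP-D3(BJ)/def2-SVP to M06-2X/def2-TZVP//B3LYP-D3(BJ)/def2-SVP raises the barrier, counted from the separated molecules, by 6.5 kcal/mol. Next level: in electronic energy in the gas phase, the change from B3LYP-D3(BJ)/def2-SVP to PBE0-D3(BJ)/def2-TZVP//B3LYP-D3(BJ)/def2-SVP raises the barrier, counted from the separated molecules, by 1.5 kcal/mol. And to finish the round, in electronic energy in the gas phase, the change from B3LYP-D3(BJ)/def2-SVP to ωB97X-D/6-311+G(d,p)//B3LYP-D3(BJ)/def2-SVP raises the barrier, counted from the separated molecules, by 4.3 kcal/mol.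

Now the barriers themselves, same sequence of levels: with the saddle point and the minima on both sides kept as optimised at B3LYP-D3(BJ)/def2-SVP, the barrier in electronic energy above the separated molecules in the gas phase comes to 8.0 kcal/mol at B3LYP-D3(BJ)/def2-SVP, 13.6 kcal/mol at B3LYP/6-31G(d), 14.5 kcal/mol at M06-2X/def2-TZVP, 9.5 kcal/mol at PBE0-D3(BJ)/def2-TZVP and 12.3 kcal/mol at ωB97X-D/6-311+G(d,p).

Reaction energies get their own paragraph. For the geometries' own level the calculation gives a reaction energy in electronic energy between the separate, relaxed molecules of the two sides at B3LYP-D3(BJ)/def2-SVP in the gas phase that comes to -40.4 kcal/mol. The second entry is a reaction energy in electronic energy between the separate, relaxed molecules of the two sides at B3LYP/6-31G(d)//B3LYP-D3(BJ)/def2-SVP in the gas phase that comes to -37.1 kcal/mol. Then comes a reaction energy in electronic energy between the separate, relaxed molecules of the two sides at M06-2X/def2-TZVP//B3LYP-D3(BJ)/def2-SVP in the gas phase that comes to -43.5 kcal/mol. After that I have a reaction energy in electronic energy between the separate, relaxed molecules of the two sides at PBE0-D3(BJ)/def2-TZVP//B3LYP-D3(BJ)/def2-SVP in the gas phase that comes to -44.3 kcal/mol. The final single point yields a reaction energy in electronic energy between the separate, relaxed molecules of the two sides at ωB97X-D/6-311+G(d,p)//B3LYP-D3(BJ)/def2-SVP in the gas phase that comes to -44.9 kcal/mol.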